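`N#C[C:2]#[N+:6][O-:8].CO/[CH:1]=[CH:7]\C`

On seeing the two structures, the forecaster thought of a dipole adding across an alkene to close a ring. The forecaster reasoned that the cyano group on C2 should pull the empty orbital of its molecule down. It reasoned that the methoxy group on C1 should push the filled orbital of the alkene up, with the greatest weight expected on C7, the carbon that carries the methyl group. The forecaster concluded that the flow from the filled alkene orbital into the empty orbital of the other molecule would be the leading interaction. With the two so matched, a low barrier was expected, though the forecaster thought that counting from the complex would take away part of the attraction already gained. For the geometry, the forecaster pictured the carbon-carbon contact as short and expected the oxygen-carbon contact to be still long. It reasoned that the oxygen would approach a carbon stabilised by the methoxy group and poorly matched in coefficient. The forecaster judged that a low barrier and a release of energy should place the saddle point early on the path.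

Now the structures themselves. In the naming used from here on, partner A is `N#C[C:2]#[N+:6][O-:8]`, which bears C2, N6 and O8, and partner B is `C/[CH:7]=[CH:1]\OC`, which bears C1 and C7. As drawn, C2-C7 forms and O8-C1 forms, so C2, N6 and O8 join C1 and C7 in a ring. The triple bond C2-N6 drops to a double bond, and the double bond C7-C1 drops to a single bond. The two substituents of the alkene, methoxy on C1 and methyl on C7, end up on neighbouring ring carbons of `CO[C@H]1ON=C(C#N)[C@H]1C`.

The orbital energies can be set side by side: the gap from the HOMO of partner B to the LUMO of partner A at B3LYP-D3(BJ)/def2-SVP, 3.5 eV, is smaller than the gap from the HOMO of partner A to the LUMO of partner B at B3LYP-D3(BJ)/def2-SVP, 9.3 eV.

The geometry of the saddle point comes next. The optimised structure has a C2-C7 distance of 2.26 Å at the transition state, beside a C2-C7 distance of 1.52 Å at the product end of the path. The blind forecast of 2.10 Å for C2-C7 at the transition state was 0.16 Å too short. The other new contact is found with an O8-C1 distance of 2.65 Å, which may be set against an O8-C1 distance of 1.45 Å at the product end of the path. On this second length, the blind forecast of 2.60 Å for O8-C1 at the transition state was 0.05 Å too short, which counts as a hit.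

How far have the bonds come at this point? A convention is needed: by bond order is meant the Wiberg bond order in the IAO basis, by charge the IAO charge, at B3LYP-D3(BJ)/def2-SVP. By that measure, C2-C7 has made 26% of its change in bond order at the transition state, and O8-C1 has made 14% of its change in bond order. As for the pair, the two forming bonds have made 20% of their change in bond order on average. The bonds within the partners stand at C2-N6 with a bond order of 1.99, C7-C1 with a bond order of 1.57 and N6-O8 with a bond order of 1.45. Regarding the position of the saddle point on the path, the blind forecast that the transition state would be early holds: the saddle point is early.

What remains is the height of the climb. The convention for energies: unless something else is named, an energy here is a free energy (low modes after Grimme, 1 M) at ωB97M-V/def2-TZVP on geometries from B3LYP-D3(BJ)/def2-SVP in the gas phase, and a barrier is counted from the complex of the two partners. The cost of bending each partner and the return from their contact are known separately: the 17.9 kcal/mol of electronic energy to distort partner A, the 3.6 kcal/mol of electronic energy to distort partner B and the electronic interaction energy of -17.3 kcal/mol between them add up to the barrier of 4.2 kcal/mol in electronic energy above the separated molecules at B3LYP-D3(BJ)/def2-SVP in the gas phase. From the complex to the saddle point the calculation finds a barrier of 14.8 kcal/mol in free energy (low modes after Grimme, 1 M) above the complex of the two partners at ωB97M-V/def2-TZVP//B3LYP-D3(BJ)/def2-SVP in the gas phase. The blind forecast of 13.0 kcal/mol for the barrier in free energy (low modes after Grimme, 1 M) above the complex of the two partners at ωB97M-V/def2-TZVP//B3LYP-D3(BJ)/def2-SVP in the gas phase was 1.8 kcal/mol too low, which counts as a hit.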